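Take the drawing as it stands: `O=C1CC[N+:9](=[CH2:8])[N-:4]1.CC[C:3]#[CH:5]>>CC[C:3]1=[CH:5][N:4]2C(=O)CC[N:9]2[CH2:8]1`. On the left is `[CH2:8]=[N+:9]1CCC(=O)[N-:4]1`, a five-membered ring that holds a carbonyl group and two ring methylene groups. The carbonyl carbon sits directly on N4, and N4 carries the negative charge. N9 is its ring neighbour; it carries the positive charge and holds the methylene end C8 by a double bond. C8 has two hydrogens on it and no other group. The partner is `[CH:5]#[C:3]CC`, a terminal alkyne: C3 bears the ethyl group and C5 bears a single hydrogen. The step drawn here, read from left to right, is a 1,3-dipolar cycloaddition of an azomethine imine to an alkyne.

The product is `CC[C:3]1=[CH:5][N:4]2C(=O)CC[N:9]2[CH2:8]1`, two five-membered rings fused along the bond between the two nitrogens. Reading the labels across the arrow, two bonds form, C8-C3 and N4-C5. C8-N9 is drawn double on the left and single on the right, and C3-C5 is drawn triple on the left and double on the right. The ethyl group stays on C3, which ends up joined to C8, and the hydrogen stays on C5, which ends up joined to N4. The carbonyl group stays on N4 throughout.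

The drawing leaves the energies open, and the place of the barrier too. Unless something else is named, an energy here is an electronic energy at B3LYP-D3(BJ)/def2-SVP in the gas phase and a barrier is counted from the complex of the two partners. By bond order is meant the Wiberg bond order in the IAO basis, by charge the IAO charge.

Where along the way does the transition state lie? The transition state comes at 38% of the stretch of the path in which the bonds change. How high is that barrier? The calculation finds a barrier that comes to 13.4 kcal/mol above the complex of the two partners, in electronic energy at B3LYP-D3(BJ)/def2-SVP in the gas phase. Beside it stands a barrier that comes to 16.5 kcal/mol above the complex of the two partners, in electronic energy at ωB97M-V/def2-TZVP//B3LYP-D3(BJ)/def2-SVP in the gas phase. How far have the two new bonds come at the transition state? At the transition state the two forming bonds stand, on average, at 29% of their change in bond order; under 40% counts as early and over 60% as late, so it is early; the per cent of the stretch measures something else, the place on the way. The path runs in one stage.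

Keep an eye on the pair C8-C3 and N4-C5: once 49% of the stretch of the path in which the bonds change lies behind, the electronic energy at B3LYP-D3(BJ)/def2-SVP in the gas phase has come to 11.2 kcal/mol above the complex of the two partners; C8-C3 measures 2.03 Å (bond order 0.52), N4-C5 measures 2.14 Å (0.42). C3 still holds its ethyl group and C5 its hydrogen. Then read the same pair once more, C8-C3 and N4-C5: once 100% of that stretch lies behind, the energy has come to -36.7 kcal/mol; C8-C3 measures 1.54 Å (bond order 0.98), N4-C5 measures 1.49 Å (1.00).

The point at 100% of that stretch is not the path's end: its energy stands 17.5 kcal/mol above the minimum at the product end of the path. The step as a whole has a reaction energy that comes to -54.2 kcal/mol between the minima at the two ends of the path, in electronic energy at B3LYP-D3(BJ)/def2-SVP in the gas phase.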